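`C[C:1]1=[C:3](C(=O)C(F)(F)F)[C:2](=[O:9])[C:10](=[O:6])[N:7]1C`

Methyl groups sit on C1 and on N7 of the starting ring, a trifluoroacetyl group sits on C3, and carbonyl groups sit on C2 and C10, which are bonded to each other: `C[C:1]1=[C:3](C(=O)C(F)(F)F)[C:2](=[O:9])[C:10](=[O:6])[N:7]1C>>C/[C:1]([C:3](C(=O)C(F)(F)F)=[C:2]=[O:9])=[N:7]\C.[C-:10]#[O+:6]`. As drawn, from left to right, this step is a loss of carbon monoxide from a pyrrole-2,3-dione to an imidoylketene.

The reactant `C[C:1]1=[C:3](C(=O)C(F)(F)F)[C:2](=[O:9])[C:10](=[O:6])[N:7]1C` has a five-membered ring, made up of C1, C3, C2, C10 and N7. N7 is the ring nitrogen, bonded to C1, to C10 and to its methyl group. C10 is an amide carbonyl carbon: it bears O6 and stands between N7 and C2. C2 is a ketone carbon: it bears O9 and stands between C10 and C3. C3 and C1 share the one carbon-carbon double bond of the ring. The trifluoroacetyl group on C3 has a carbonyl of its own and three fluorine atoms, and none of its bonds appears among those that change as drawn.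

Two ring bonds break, and both end at C10: N7-C10 breaks and C10-C2 breaks. The ring opens, and C10 departs with O6 as `[C-:10]#[O+:6]`, carbon monoxide, drawn with a triple bond, a formal negative charge on C10 and a formal positive charge on O6. The open chain that remains is `C/[N:7]=[C:1](\C)[C:3](=[C:2]=[O:9])C(=O)C(F)(F)F`. N7-C1 rises to a double bond, which makes a new imine unit with a methyl group on each end. C3-C1 drops to a single bond. C2-C3 rises to a double bond, and the new ketene unit runs from C3 through C2 to O9, with the trifluoroacetyl group still on C3.

The geometries come from B3LYP-D3(BJ)/def2-SVP; the barriers, electronic energies in the gas phase, count from the reactant at its lowest located minimum. From B3LYP-D3(BJ)/def2-SVP to B3LYP-D3(BJ)/def2-TZVP this step's barrier goes from 49.4 kcal/mol to 43.0 kcal/mol: by -6.4 kcal/mol. The class's own record, 176 steps computed alike: a median move of -5.0 kcal/mol, eight of ten from -5.6 kcal/mol to -4.4 kcal/mol: this step lies under the lower end of that span. Add the class's median to a barrier at B3LYP-D3(BJ)/def2-SVP: in eight of ten or more of these steps the sum lay within 0.6 kcal/mol of the barrier at B3LYP-D3(BJ)/def2-TZVP; on a next step of the class allow for as much. This step's own sum, 44.4 kcal/mol, misses its barrier at B3LYP-D3(BJ)/def2-TZVP by 1.4 kcal/mol: more than the allowance; without the median added the miss is 6.4 kcal/mol; this step is one of the 176 steps counted.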